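Note to self on this step, kept short. The forecaster could see the structures, the bonds that change, the level, the medium and what was asked; it could see no number from the calculation.

The step as drawn is `N#C[C:10]1=[C:7](C#N)[C@@:2]2(c3cccnc3)[CH:3]=[CH:1][C@@H:6]1[CH2:11][CH2:9]2>>N#C[c:10]1[c:7](C#N)[c:2](-c2cccnc2)[cH:3][cH:1][cH:6]1.[CH2:11]=[CH2:9]`. As drawn, from left to right, this step is a retro-Diels-Alder loss of an alkene from a bicyclooctadiene to an arene.

Reading the reactant: C2 and C6 are the bridgeheads, and three bridges link them. One bridge is C3 and C1, joined by a double bond. Another is C7 and C10, also joined by a double bond, with a cyano group on each carbon. The third is the pair of methylene carbons C9 and C11. C2 is quaternary and bears the pyridyl group, while C6 bears a hydrogen. Two bonds break, C2-C9 and C6-C11, and C11-C9 rises to a double bond. C9 and C11 leave as ethylene, and C1, C3, C2, C7, C10 and C6 end up in the benzene ring of the product.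

Now the forecast. The forecaster reasoned that forming the substituted benzene ring and releasing a small molecule would give the step a strong driving force. It concluded that the transition state should come early along the path. The forecaster reasoned that cleavage at the quaternary C2 would leave a stabilised centre beside the pyridyl group. It concluded that C2-C9 should be the longer of the two bonds at the transition state, with C6-C11 somewhat shorter. The forecaster reasoned that the two cyano groups should lower the barrier, but that breaking ordinary carbon-carbon single bonds would still cost real energy.

On to the calculation. The path runs in one stage. The optimised reactant has a C2-C9 distance of 1.58 Å at the reactant end of the path and a C6-C11 distance of 1.57 Å.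

Take the bond at the pyridyl-bearing bridgehead. The saddle point has a C2-C9 distance of 2.19 Å at the transition state. The forecast of 2.32 Å for C2-C9 is 0.13 Å longer than the calculated value and counts as a hit.

Next, the bridge bond at the other bridgehead, where the saddle point has a C6-C11 distance of 2.02 Å. The forecast of 2.20 Å for C6-C11 is 0.18 Å longer than the calculated value.

For the electronic side, one convention to keep in mind: the bond orders are of Wiberg's kind, in the IAO basis and the charges are IAO charges, at B3LYP-D3(BJ)/def2-SVP. Bridgehead C2 carries a charge of 0.03 e on C2 at the reactant end of the path and then a charge of 0.03 e on C2 at the transition state. Bridgehead C6 carries a charge of -0.11 e on C6 at the reactant end of the path and then a charge of -0.09 e on C6 at the transition state. The departing carbons go the same way as each other: C9 has a charge of -0.23 e on C9 at the reactant end of the path and then a charge of -0.26 e on C9 at the transition state. C11 has a charge of -0.23 e on C11 at the reactant end of the path and then a charge of -0.26 e on C11 at the transition state.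

Bond orders now, starting with the two bonds that break. The bond order of C2-C9 at the transition state, 0.42, is smaller than that of C6-C11, 0.51. The two drawn double bonds of the ring appear as C7-C10 with a bond order of 1.48 at the transition state and C1-C3 with a bond order of 1.68. At bridgehead C2 the ring bonds show C2-C7 with a bond order of 1.15 and C2-C3 with a bond order of 1.18. At bridgehead C6 the ring bonds show C10-C6 with a bond order of 1.15 and C6-C1 with a bond order of 1.18. The departing pair has C11-C9 with a bond order of 1.41.

How far have the two breaking bonds come? C2-C9 has made 55% of its change in bond order, and C6-C11 has made 47% of its change in bond order. On average the two breaking bonds stand at 51% of their change in bond order. The blind forecast that the transition state would be early does not hold: the saddle point is central.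

That leaves the energies. What follows is free energy (harmonic, 1 atm) at ωB97M-V/def2-TZVP on geometries from B3LYP-D3(BJ)/def2-SVP in the gas phase wherever nothing else is named, with each barrier counted from the minimum at the reactant end of the path. The step as a whole shows a reaction energy in free energy (harmonic, 1 atm) between the minima at the two ends of the path at ωB97M-V/def2-TZVP//B3LYP-D3(BJ)/def2-SVP in the gas phase that comes to -8.9 kcal/mol.

A quick look at the medium, using the acetonitrile model: going from the gas phase to the SMD (solvation model based on density) continuum model of acetonitrile at B3LYP-D3(BJ)/def2-SVP, in electronic energy, moves the barrier, counted from the reactant at its lowest located minimum, by 0.4 kcal/mol, which counts as about the same. The toluene model gives a companion entry: going from the gas phase to the SMD (solvation model based on density) continuum model of toluene at B3LYP-D3(BJ)/def2-SVP, in electronic energy, moves the barrier, counted from the reactant at its lowest located minimum, by 0.2 kcal/mol, which counts as about the same.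

Now the climb itself, level by level: keeping the structures of the saddle point and of the minima on both sides as B3LYP-D3(BJ)/def2-SVP gave them, the barrier in free energy (harmonic, 1 atm) above the minimum at the reactant end of the path in the gas phase is 24.9 kcal/mol at B3LYP-D3(BJ)/def2-SVP, 25.5 kcal/mol at B3LYP/6-31G(d), 22.4 kcal/mol at B3LYP-D3(BJ)/def2-TZVP, 28.8 kcal/mol at PBE0-D3(BJ)/def2-TZVP and 31.7 kcal/mol at ωB97M-V/def2-TZVP. The blind forecast of 26.0 kcal/mol for the barrier in free energy (harmonic, 1 atm) above the minimum at the reactant end of the path at ωB97M-V/def2-TZVP//B3LYP-D3(BJ)/def2-SVP in the gas phase lies 5.7 kcal/mol under the calculated value.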